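`COC(=O)C[C:7]#[N+:2][S-:4].C[C:9](CC#N)=[CH2:3]>>COC(=O)C[C:7]1=[N:2][S:4][CH2:3][C@:9]1(C)CC#N`

`CCC[C:7]#[N+:2][S-:4].C[C:9](CC#N)=[CH2:3]>>CCC[C:7]1=[N:2][S:4][CH2:3][C@@:9]1(C)CC#N`

As drawn, from left to right, either reaction is a 1,3-dipolar cycloaddition of a nitrile sulfide to an alkene.

The (methoxycarbonyl)methyl member and the propyl member share the same alkene, the same nitrile sulfide core and the same bond changes. The alkene has a terminal methylene, C3, double-bonded to C9, and C9 bears a methyl group and a cyanomethyl group. The nitrile sulfide core is the chain C7, N2, S4, with C7 triple-bonded to N2, a formal positive charge on N2 and a formal negative charge on S4. In both reactions C7-C9 forms and S4-C3 forms, so the two ends of the dipole add across the two alkene carbons. C9-C3 drops to a single bond, and C7-N2, triple in the reactant, stands as a double bond in the product. No pair of atoms comes apart. The one group that is changed sits directly on C7, an atom at which a new bond closes: the (methoxycarbonyl)methyl member has a methylene there that carries a methyl ester, and the propyl member has an unbranched chain of three carbons. Each product holds a five-membered ring. Its atoms run C7, N2, S4, C3, C9 and carry no formal charge; C7 keeps the varied group, and C9 keeps its methyl and cyanomethyl groups.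

Both media are asked on one set of geometries, optimised in the gas phase; both members' barriers are counted from the separated molecules; all barriers here are electronic energies from one level, B3LYP-D3(BJ)/def2-SVP; gaps of 1.0 kcal/mol or less are left uncalled.

The (methoxycarbonyl)methyl member comes to a barrier of 3.4 kcal/mol in the gas phase, the propyl member to one of 6.9 kcal/mol; between the two lies a gap of 3.5 kcal/mol, the (methoxycarbonyl)methyl member being the lower.

For the (methoxycarbonyl)methyl member the barrier in a conductor-like polarizable continuum model of toluene is 6.4 kcal/mol, for the propyl member it is 8.8 kcal/mol: the (methoxycarbonyl)methyl member has the lower one, by 2.4 kcal/mol.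

Set against the gas phase, the conductor-like model of toluene moves the (methoxycarbonyl)methyl member's barrier by +3.0 kcal/mol and the propyl member's by +1.9 kcal/mol: the gap (the propyl member's barrier less the (methoxycarbonyl)methyl member's) goes from +3.5 kcal/mol to +2.4 kcal/mol and so moves by 1.1 kcal/mol.

Taking the counted pairs of the class together, 522 pairs of 364 reactions, the sizes of the moves have these medians: 1.5 kcal/mol for a barrier, 0.3 kcal/mol for a gap; for eight of ten gaps the move is 0.6 kcal/mol or less; among the 284 pairs with a called gap in the gas phase the order is the same in the conductor-like model of toluene for 258, the other way round for none and too close to call for 26; this pair is one of those counted.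

Turning to a further pair of the class, what the gap is in the gas phase serves as the estimate in the conductor-like model of toluene, and 0.6 kcal/mol is what eight of ten keep within; against a gap's 0.3 kcal/mol, a barrier's own median move is 1.5 kcal/mol: twice as much or more; none of these numbers says how accurate the continuum model is.

Worked on this pair: a move of 1.1 kcal/mol, beyond the 0.6 kcal/mol that eight of ten keep; the pair's order holds: the (methoxycarbonyl)methyl member has the lower barrier in the gas phase and in the conductor-like model of toluene.

How often such an estimate holds was counted on some computed cases of the class; for further cases it may hold less often.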